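The bonds to be made and broken in `C=[C:9](O[C:8](=O)[OH:7])[C:1](C)=O>>C[C:1](=O)[OH:7].C=[C:9]1O[C:8]1=O` run between the labelled atoms C1, O7, C8 and C9. A carbon-carbon bond forms, a carbon-oxygen bond forms, a carbon-carbon bond breaks and a carbon-oxygen bond breaks: this step and the other members of its class, steps that start from one molecule, taken from two public data sets and computed anew, share this pattern of bonds. For the class it counts which bonds change and which of them share an atom, nothing else in the molecule; no member has more than 10 non-hydrogen atoms. The reactant is a single open-chain molecule. C9 carries a terminal methylene group through a double bond, an ester oxygen and the acetyl carbon C1, which in turn bears a methyl group and a carbonyl oxygen. The ester oxygen links C9 to C8, the carbon of a carbonate unit, and C8 also bears a carbonyl oxygen and the hydroxyl oxygen O7. C9 and C8 are therefore joined through one oxygen atom, with no direct bond between them, while C1 and O7 stand at opposite ends of the chain. C9-C1 breaks, parting the acetyl carbon from the methylene-bearing carbon, and C8-O7 breaks, parting the hydroxyl oxygen from the carbonate carbon. C1-O7 forms, and the molecule it gives is acetic acid, with C1 bearing the methyl group, the carbonyl oxygen and the hydroxyl group. C8-C9 forms and closes a three-membered ring of C8, C9 and the ester oxygen, with a carbonyl oxygen on C8 and an exocyclic methylene group on C9. One level throughout, B3LYP-D3(BJ)/def2-SVP, gas phase, geometries and harmonic frequencies included; in this class one molecule passes through the saddle point; each barrier is taken from the minimum at the reactant end of the path. At absolute zero the vibrations still hold energy, the zero-point energy; its change up to the saddle point corrects the electronic barrier. For this step the calculation gives 98.6 kcal/mol in electronic energy and 95.4 kcal/mol with zero-point energy: its correction is -3.2 kcal/mol. In the 92 steps counted for this class the median correction is -4.3 kcal/mol, four in five from -5.2 kcal/mol to -3.1 kcal/mol; this step's correction lies inside that range. With only the electronic barrier of a further step in hand: take off 4.3 kcal/mol, keep 1.2 kcal/mol as margin; at least four of five counted steps lay inside. Here: 98.6 kcal/mol less 4.3 kcal/mol leaves 94.3 kcal/mol, against 95.4 kcal/mol computed: 1.1 kcal/mol apart, inside the margin.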